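Which bonds have to be made and broken in `FC/[C:2](=[O+:4]/[O-:8])[CH2:5]F>>FC/[C:2]([O:4][OH:8])=[CH:5]/F`? You have to form H5-O8 and break H5-C5: H5 passes from C5 to O8. The step drawn here, read from left to right, is a 1,4-shift of a hydrogen from the syn alkyl group of a carbonyl oxide to its end oxygen. What do you have on the left? A carbonyl oxide: C2 is double-bonded to O4, which carries a formal positive charge and is single-bonded to O8, which carries a formal negative charge. What else sits at C2? You find a fluoromethyl group and C5, itself a fluorine-bearing carbon with H5 and one further hydrogen. And on the right? You have a hydroperoxide whose oxygen O8 holds the former H5 and is single-bonded to O4, with neither oxygen charged. C2-O4 drops to a single bond, and C5-C2 rises to a double bond. That leaves C5 with its fluorine and one hydrogen, and it is now an alkene carbon. Electronic energies in the gas phase are used throughout; only the level of the energy changes: the geometries are those of B3LYP-D3(BJ)/def2-SVP; by reaction energy is meant the difference between the reactant and the product, each at its lowest located minimum. The reaction energy of this step is -21.4 kcal/mol at M06-2X/def2-TZVP, -19.7 kcal/mol at ωB97M-V/def2-TZVP: the reaction energy shifts by +1.7 kcal/mol. Among the 62 steps counted for this class, shifts run from +1.3 kcal/mol to +2.2 kcal/mol in eight cases of ten, with a median of +1.7 kcal/mol; this step, one of those counted, lies inside that span. For a further step of this class, its reaction energy at M06-2X/def2-TZVP plus 1.7 kcal/mol stands for the one at ωB97M-V/def2-TZVP; the margin is 0.5 kcal/mol, that span's farthest reach from its median; what the margin covers is the shift's spread among the counted steps, not the error of either level. On this step -21.4 kcal/mol plus 1.7 kcal/mol gives -19.7 kcal/mol, which is the value computed at ωB97M-V/def2-TZVP to the tenth.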